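`N#Cc1cccc([C:7]#[N+:9][O-:5])c1.FC(F)(F)[C:1]#[CH:4]`

Two bonds have to be made here, C7-C1 and O5-C4, and none has to be broken outright. C7 stays bonded to N9, C1 stays bonded to C4, and N9 stays bonded to O5. C7-N9 and C1-C4 are drawn as triple bonds on the left and sit in a ring on the right. The whole reaction as drawn, to keep in front of me: `N#Cc1cccc([C:7]#[N+:9][O-:5])c1.FC(F)(F)[C:1]#[CH:4]>>N#Cc1cccc(-[c:7]2[n:9][o:5][cH:4][c:1]2C(F)(F)F)c1`.

As drawn, from left to right, this step is a 1,3-dipolar cycloaddition of a nitrile oxide to an alkyne.

Now the partners, one at a time. In `N#Cc1cccc([C:7]#[N+:9][O-:5])c1`, C7 carries the benzene ring and has its triple bond to N9, and N9 carries O5. The formal plus stands on N9, the formal minus on O5. The ring also has a cyano group, meta to C7, and that group is drawn alike on both sides of the arrow. In `FC(F)(F)[C:1]#[CH:4]`, C1 carries the trifluoromethyl group, C4 carries the hydrogen, and the triple bond runs between them. Note the pairing: C7 is joined to C1, and O5 is joined to C4, which puts the carbon with the hydrogen on oxygen. The result is `N#Cc1cccc(-[c:7]2[n:9][o:5][cH:4][c:1]2C(F)(F)F)c1`, with a five-membered ring running C7, N9, O5, C4, C1 and closed by the new bond C7-C1. The trifluoromethyl group ends up on the ring atom next to C7, which holds the benzene ring.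

Two things stay open from the drawing: where the transition state lies on the path, and in what order the new bonds come. Conventions for everything that comes next: the setting, unless another is named: electronic energy, B3LYP-D3(BJ)/def2-SVP, the gas phase, with a barrier measured from the complex of the two partners. Also, charges are IAO charges and bond orders are Wiberg bond orders in the IAO basis.

The atom pairs to watch are C7, C1 and O5, C4. 2% of the way along the stretch of the path in which the bonds change, the electronic energy at B3LYP-D3(BJ)/def2-SVP in the gas phase lies 10.1 kcal/mol above the complex of the two partners; C7-C1 measures 2.62 Å (bond order 0.06), O5-C4 measures 2.45 Å (0.08).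

Where does the transition state lie? The transition state comes at 29% of the stretch of the path in which the bonds change. C7-C1 and O5-C4 are again the ones to read there: 29% of the way along the stretch of the path in which the bonds change, the electronic energy at B3LYP-D3(BJ)/def2-SVP in the gas phase lies 14.8 kcal/mol above the complex of the two partners; C7-C1 measures 2.31 Å (bond order 0.24), O5-C4 measures 2.20 Å (0.24).

How far have the bond changes come at this point? Judged by how far the bond changes have come at the transition state, 20% on average (under 40% early, over 60% late), the transition state is early; the per cent of the stretch says where it lies on the way, which is another measure.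

Which of the two new bonds has come further here? At the transition state, C7-C1 and O5-C4 are about equally far along.

The climb to this saddle point comes out as a barrier of 14.8 kcal/mol at B3LYP-D3(BJ)/def2-SVP in the gas phase, in electronic energy, above the complex of the two partners. Beside it stands a barrier of 17.2 kcal/mol at ωB97M-V/def2-TZVP//B3LYP-D3(BJ)/def2-SVP in the gas phase, in electronic energy, above the complex of the two partners.

Do C7-C1 and O5-C4 change together, or one after the other? Along the path C7-C1 and O5-C4 change together. For the record of each bond, C7-C1 has made half of its change by 53% of the stretch of the path in which the bonds change, and O5-C4 has made half of its change by 56% of that stretch. The path runs in one stage.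

The point at 29% of the stretch of the path in which the bonds change is not the path's end: its energy stands 93.6 kcal/mol above the minimum at the product end of the path. The path has a -78.8 kcal/mol reaction energy at B3LYP-D3(BJ)/def2-SVP in the gas phase, in electronic energy, between the minima at the two ends of the path.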